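What is the barrier of the step `O=[N+]([O-])c1cccc([C:4](=[O:9])[SiH3:7])c1>>O=[N+]([O-])c1cccc([C:4][O:9][SiH3:7])c1`, and how does that number move with the choices made in the calculation?

Si7-O9 has to form and Si7-C4 has to break, and C4-O9 drops to a single bond. In the reactant, C4 carries three neighbours: the ring carbon, the doubly bonded O9 and the silyl silicon Si7. In the product, the silyl group is bonded to O9, and C4 keeps two neighbours, the ring carbon and O9. The nitro group stands meta to C4 and is drawn alike on both sides.

As drawn, from left to right, this step is a 1,2-shift of silicon from carbon to oxygen in an acylsilane.

How high does the saddle point between these two structures stand above the reactant? What becomes of that height when the same geometries go to other levels of theory? What becomes of it once a solvent comes in? And where does the step end, measured from its start?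

The level is ωB97M-V/def2-TZVP//B3LYP-D3(BJ)/def2-SVP in the gas phase and the energies are given in electronic energy, unless something else is named; a barrier is counted from the reactant at its lowest located minimum. For this silicon shift, the calculation gives a 29.4 kcal/mol barrier in electronic energy above the reactant at its lowest located minimum at ωB97M-V/def2-TZVP//B3LYP-D3(BJ)/def2-SVP in the gas phase.

Now the level of theory, with the geometries held as they are. The barrier in electronic energy above the reactant at its lowest located minimum in the gas phase, always with the saddle point and the minima on both sides as optimised at B3LYP-D3(BJ)/def2-SVP, comes to 36.3 kcal/mol at B3LYP-D3(BJ)/def2-SVP, 34.1 kcal/mol at B3LYP-D3(BJ)/6-31G(d), 36.2 kcal/mol at ωB97X-D/def2-SVP and 29.4 kcal/mol at ωB97M-V/def2-TZVP.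

Two comparisons start from the level of the geometries themselves. One changes the basis set alone. Going from B3LYP-D3(BJ)/def2-SVP to B3LYP-D3(BJ)/6-31G(d)//B3LYP-D3(BJ)/def2-SVP, in electronic energy in the gas phase, lowers the barrier, counted from the reactant at its lowest located minimum, by 2.2 kcal/mol. The other changes the functional alone. Going from B3LYP-D3(BJ)/def2-SVP to ωB97X-D/def2-SVP//B3LYP-D3(BJ)/def2-SVP, in electronic energy in the gas phase, moves the barrier, counted from the reactant at its lowest located minimum, by 0.1 kcal/mol, which counts as about the same.

Last comes the medium, with two treatments for each of two solvents. The first solvent appears in both treatments. Going from the gas phase to a conductor-like polarizable continuum model of acetonitrile at B3LYP-D3(BJ)/def2-SVP, in electronic energy, moves the barrier, counted from the reactant at its lowest located minimum, by 0.6 kcal/mol, which counts as about the same. Going from the gas phase to the SMD (solvation model based on density) continuum model of acetonitrile at B3LYP-D3(BJ)/def2-SVP, in electronic energy, moves the barrier, counted from the reactant at its lowest located minimum, by 0.3 kcal/mol, which counts as about the same. The second solvent takes the same two treatments. Going from the gas phase to a conductor-like polarizable continuum model of toluene at B3LYP-D3(BJ)/def2-SVP, in electronic energy, moves the barrier, counted from the reactant at its lowest located minimum, by 0.3 kcal/mol, which counts as about the same. Going from the gas phase to the SMD (solvation model based on density) continuum model of toluene at B3LYP-D3(BJ)/def2-SVP, in electronic energy, moves the barrier, counted from the reactant at its lowest located minimum, by 0.4 kcal/mol, which counts as about the same.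

That leaves the product, the structure in which C4 has only its two neighbours. The step has a reaction energy in electronic energy between the minima at the two ends of the path at ωB97M-V/def2-TZVP//B3LYP-D3(BJ)/def2-SVP in the gas phase that comes to 26.4 kcal/mol. The same path has a reaction energy in electronic energy between the minima at the two ends of the path at B3LYP-D3(BJ)/def2-SVP in the gas phase that comes to 33.1 kcal/mol.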